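`CC/[CH:3]=[CH:8]/[CH:2]=[CH2:7].C[C:4](C)=[CH:6][N+](=O)[O-]`

Notes to self, on what "the barrier" means for one saddle point. The diene carries an ethyl group on C3 at one end, and its other end is the methylene carbon C7. Between them stand C8 and C2, each with one hydrogen. On the partner, C4 carries two methyl groups, and C6 carries the nitro group and one hydrogen.

The whole step as drawn: `CC/[CH:3]=[CH:8]/[CH:2]=[CH2:7].C[C:4](C)=[CH:6][N+](=O)[O-]>>CC[C@H:3]1[CH:8]=[CH:2][CH2:7][C:4](C)(C)[C@H:6]1[N+](=O)[O-]`.

Reading the two sides against each other, C7-C4 forms and C3-C6 forms, so two new bonds join the molecules and a six-membered carbon ring closes. C4-C6 drops to a single bond. C7-C2 and C8-C3 each drop to a single bond as well, and C2-C8 rises to a double bond. In the ring, C3 keeps its ethyl group, C4 its two methyl groups and C6 its nitro group, and C3 and C6 are now neighbours, both drawn as stereocentres.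

The step drawn here, read from left to right, is a Diels-Alder reaction.

The saddle point between the two sides is endo, with the nitro group as the reference group, and its reacting atoms form a ring of six.

What needs pinning down is the number attached to that saddle point. How high is it? Counted from where, and in which kind of energy? How far does it travel when the structures stay put and only the level changes? And what happens to it in a continuum solvent?

Convention for these notes: energies are given in electronic energy at ωB97M-V/def2-TZVP//B3LYP-D3(BJ)/def2-SVP in the gas phase and a barrier is counted from the separated molecules, unless something else is named. On that footing the calculation finds a 19.6 kcal/mol barrier in electronic energy above the separated molecules at ωB97M-V/def2-TZVP//B3LYP-D3(BJ)/def2-SVP in the gas phase.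

Now the level, with the geometries held fixed. In the calculation, one set of structures, the saddle point and the minima on both sides as optimised at B3LYP-D3(BJ)/def2-SVP, gives a barrier in electronic energy above the separated molecules in the gas phase of 12.5 kcal/mol at B3LYP-D3(BJ)/def2-SVP, 14.5 kcal/mol at M06-2X/6-31G(d), 11.3 kcal/mol at PBE0-D3(BJ)/def2-SVP, 21.2 kcal/mol at ωB97X-D/def2-TZVP and 19.6 kcal/mol at ωB97M-V/def2-TZVP.

Those values can also be read against the level that produced the geometries, one shift at a time. Set against B3LYP-D3(BJ)/def2-SVP, M06-2X/6-31G(d)//B3LYP-D3(BJ)/def2-SVP raises the barrier, counted from the separated molecules, by 2.0 kcal/mol; both barriers are in electronic energy in the gas phase. Next, set against B3LYP-D3(BJ)/def2-SVP, PBE0-D3(BJ)/def2-SVP//B3LYP-D3(BJ)/def2-SVP lowers the barrier, counted from the separated molecules, by 1.2 kcal/mol; both barriers are in electronic energy in the gas phase. The third comparison: set against B3LYP-D3(BJ)/def2-SVP, ωB97X-D/def2-TZVP//B3LYP-D3(BJ)/def2-SVP raises the barrier, counted from the separated molecules, by 8.7 kcal/mol; both barriers are in electronic energy in the gas phase.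

Last comes the medium, with two continuum treatments for each of two solvents. Going from the gas phase to a conductor-like polarizable continuum model of acetonitrile at B3LYP-D3(BJ)/def2-SVP, in electronic energy, moves the barrier, counted from the separated molecules, by 0.3 kcal/mol: the two values count as about the same. With the second treatment of that solvent, going from the gas phase to the SMD (solvation model based on density) continuum model of acetonitrile at B3LYP-D3(BJ)/def2-SVP, in electronic energy, moves the barrier, counted from the separated molecules, by 0.9 kcal/mol: the two values count as about the same. Turning to the other solvent, going from the gas phase to a conductor-like polarizable continuum model of toluene at B3LYP-D3(BJ)/def2-SVP, in electronic energy, moves the barrier, counted from the separated molecules, by 0.3 kcal/mol: the two values count as about the same. Its second treatment completes the set: going from the gas phase to the SMD (solvation model based on density) continuum model of toluene at B3LYP-D3(BJ)/def2-SVP, in electronic energy, raises the barrier, counted from the separated molecules, by 1.5 kcal/mol.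

That leaves where the step leads.

The step has a reaction energy of -31.9 kcal/mol in electronic energy between the minima at the two ends of the path at B3LYP-D3(BJ)/def2-SVP in the gas phase.

It also has a reaction energy of -36.7 kcal/mol in electronic energy between the minima at the two ends of the path at ωB97M-V/def2-TZVP//B3LYP-D3(BJ)/def2-SVP in the gas phase.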